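How high is the barrier of this step, and is there only one number for it?

Let us start with the drawing: `CC[C:9]#[C:2][C@@H:5](C)[O:6][S:4]C>>CC[C:9](=[C:2]=[CH:5]C)[S@@:4](C)=[O:6]`. On the left, C5 carries a methyl group and a hydrogen and is bonded to O6. O6 is bonded to S4, and S4 carries a methyl group. C9 carries an ethyl group and stands at the other end of the triple bond to C2, and C2 is bonded to C5. Reading across the arrow, C9-S4 forms and C5-O6 breaks. C9-C2 drops to a double bond, C2-C5 rises to a double bond and O6-S4 gains double-bond character. At the transition state, S4, O6, C5, C2 and C9 form a ring of five atoms.

The step drawn here, read from left to right, is a [2,3]-sigmatropic rearrangement of a propargylic sulfenate to an allenyl sulfoxide.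

From the structures alone, what should the climb cost? The forecaster reasoned that a cyclic transition state need not build much charge. It reasoned that the forming sulfur-carbon interaction would compensate the breaking carbon-oxygen bond. The methyl group on C5 should stabilise the positive character developing at that carbon. Bending the rigid alkyne toward sulfur was thought to add to the climb. The forecaster judged that the strong sulfoxide bond would outweigh the cost of making the allene, and it expected a clearly downhill step.

Now to your second question. One saddle point can be quoted as several numbers, all correct. For what comes next, here the level is ωB97M-V/def2-TZVP//B3LYP-D3(BJ)/def2-SVP in the gas phase, energies are told in electronic energy and a barrier is measured from the reactant at its lowest located minimum, save where something else is named. The calculation arrives at a 22.8 kcal/mol barrier in electronic energy above the reactant at its lowest located minimum at ωB97M-V/def2-TZVP//B3LYP-D3(BJ)/def2-SVP in the gas phase. On the height of the climb, the blind forecast of 18.0 kcal/mol for the barrier in electronic energy above the reactant at its lowest located minimum at ωB97M-V/def2-TZVP//B3LYP-D3(BJ)/def2-SVP in the gas phase turned out 4.8 kcal/mol too low.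

The same geometries can be taken to other levels. The barrier in electronic energy above the reactant at its lowest located minimum in the gas phase, always with the saddle point and the minima on both sides as optimised at B3LYP-D3(BJ)/def2-SVP, comes to 20.8 kcal/mol at B3LYP-D3(BJ)/def2-SVP, 29.2 kcal/mol at M06-2X/6-31G(d), 21.9 kcal/mol at PBE0-D3(BJ)/def2-SVP, 27.8 kcal/mol at ωB97X-D/def2-SVP and 22.8 kcal/mol at ωB97M-V/def2-TZVP. Now set each level against the one that made the geometries. Set against B3LYP-D3(BJ)/def2-SVP, PBE0-D3(BJ)/def2-SVP//B3LYP-D3(BJ)/def2-SVP raises the barrier, counted from the reactant at its lowest located minimum, by 1.1 kcal/mol; both barriers are in electronic energy in the gas phase. Next, set against B3LYP-D3(BJ)/def2-SVP, ωB97X-D/def2-SVP//B3LYP-D3(BJ)/def2-SVP raises the barrier, counted from the reactant at its lowest located minimum, by 7.0 kcal/mol; both barriers are in electronic energy in the gas phase. Then, set against B3LYP-D3(BJ)/def2-SVP, M06-2X/6-31G(d)//B3LYP-D3(BJ)/def2-SVP raises the barrier, counted from the reactant at its lowest located minimum, by 8.4 kcal/mol; both barriers are in electronic energy in the gas phase.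

Two solvents come last, each under two continuum models. For acetonitrile, the barrier, counted from the reactant at its lowest located minimum, moves by 0.4 kcal/mol on the way from the gas phase into a conductor-like polarizable continuum model of acetonitrile, at B3LYP-D3(BJ)/def2-SVP, in electronic energy: the two values count as about the same. With the second model, the barrier, counted from the reactant at its lowest located minimum, moves by 0.1 kcal/mol on the way from the gas phase into the SMD (solvation model based on density) continuum model of acetonitrile, at B3LYP-D3(BJ)/def2-SVP, in electronic energy: the two values count as about the same. For toluene, the barrier, counted from the reactant at its lowest located minimum, moves by 0.2 kcal/mol on the way from the gas phase into a conductor-like polarizable continuum model of toluene, at B3LYP-D3(BJ)/def2-SVP, in electronic energy: the two values count as about the same. With its second model, the barrier, counted from the reactant at its lowest located minimum, moves by 0.2 kcal/mol on the way from the gas phase into the SMD (solvation model based on density) continuum model of toluene, at B3LYP-D3(BJ)/def2-SVP, in electronic energy: the two values count as about the same.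

Where does the step lead? The path closes with a -0.1 kcal/mol reaction energy in electronic energy between the minima at the two ends of the path at ωB97M-V/def2-TZVP//B3LYP-D3(BJ)/def2-SVP in the gas phase. The geometry's own level has an 8.4 kcal/mol reaction energy in electronic energy between the minima at the two ends of the path at B3LYP-D3(BJ)/def2-SVP in the gas phase. The two species come to a -0.6 kcal/mol reaction energy in electronic energy between the reactant and the product, each at its lowest located minimum at ωB97M-V/def2-TZVP//B3LYP-D3(BJ)/def2-SVP in the gas phase. The blind forecast of -22.0 kcal/mol for the reaction energy in electronic energy between the reactant and the product, each at its lowest located minimum at ωB97M-V/def2-TZVP//B3LYP-D3(BJ)/def2-SVP in the gas phase turned out 21.4 kcal/mol too low.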